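Look at what sits on the reacting atoms in `[CH:6]#[N+:9][O-:4].O=C(OCc1ccccc1)[CH:2]=[CH2:1]>>O=C(OCc1ccccc1)[C@@H:2]1[CH:6]=[N:9][O:4][CH2:1]1`. C6 carries one hydrogen and is joined to N9, which bears the formal plus charge, and N9 is joined to O4, which bears the formal minus charge. On the other partner, C2 bears the benzyl ester group, and C1 is a methylene end. Which bonds must form? C6-C2 forms and O4-C1 forms, so a ring closes, and you can count it in the product: C2, C6, N9, O4 and C1, five atoms in all. C2-C1 drops to a single bond, and C6-N9 is drawn triple on the left and double on the right.

The step drawn here, read from left to right, is a 1,3-dipolar cycloaddition of a nitrile oxide to an alkene.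

Where does the saddle point come from? The saddle point and the minima on both sides were optimised at B3LYP-D3(BJ)/def2-SVP, and every other level you meet here is a single point on those geometries. At the saddle point the reacting atoms form a ring of five atoms, and the arrangement is s-trans: the non-reacting carbonyl group on C2 has its oxygen on the side of its bond to C2 away from the double bond C2-C1.

What is open? How high is the barrier? How far does the number differ from level to level? And what separates the two sides of the step in energy? One convention for all that comes: energies are given in electronic energy at B3LYP-D3(BJ)/def2-SVP in the gas phase, unless something else is named, and a barrier is counted from the separated molecules.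

Begin with the shifts. Keep the geometries and take the next level: set against B3LYP-D3(BJ)/def2-SVP, B3LYP/6-31G(d)//B3LYP-D3(BJ)/def2-SVP raises the barrier, counted from the separated molecules, by 6.1 kcal/mol, both in electronic energy in the gas phase. What does the dispersion term do? At B3LYP-D3(BJ)/def2-SVP, in electronic energy, the D3(BJ) dispersion term lowers the barrier, counted from the separated molecules, by 8.4 kcal/mol. Now another level on the same structures: set against B3LYP-D3(BJ)/def2-SVP, M06-2X/6-31G(d)//B3LYP-D3(BJ)/def2-SVP raises the barrier, counted from the separated molecules, by 2.3 kcal/mol, both in electronic energy in the gas phase. Two levels remain, and they differ in basis set alone. The one comes out like this: set against B3LYP-D3(BJ)/def2-SVP, ωB97X-D/def2-SVP//B3LYP-D3(BJ)/def2-SVP raises the barrier, counted from the separated molecules, by 3.5 kcal/mol, both in electronic energy in the gas phase. For the other, set against B3LYP-D3(BJ)/def2-SVP, ωB97X-D/def2-TZVP//B3LYP-D3(BJ)/def2-SVP raises the barrier, counted from the separated molecules, by 6.0 kcal/mol, both in electronic energy in the gas phase.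

You have the shifts, so how high is the barrier itself? Taking the levels in the same order, on the geometries optimised at B3LYP-D3(BJ)/def2-SVP, the saddle point's and those of the minima on both sides, the barrier in electronic energy above the separated molecules in the gas phase comes to 7.6 kcal/mol at B3LYP-D3(BJ)/def2-SVP, 13.7 kcal/mol at B3LYP/6-31G(d), 16.0 kcal/mol at B3LYP/def2-SVP, 9.9 kcal/mol at M06-2X/6-31G(d), 11.1 kcal/mol at ωB97X-D/def2-SVP and 13.6 kcal/mol at ωB97X-D/def2-TZVP.

Now turn to the far end of the path, the product against the two starting molecules. The step comes out with a reaction energy of -40.7 kcal/mol in electronic energy between the separate, relaxed molecules of the two sides at B3LYP-D3(BJ)/def2-SVP in the gas phase. Next in the same order stands a reaction energy of -40.5 kcal/mol in electronic energy between the separate, relaxed molecules of the two sides at B3LYP/6-31G(d)//B3LYP-D3(BJ)/def2-SVP in the gas phase. Beside it you can write a reaction energy of -35.8 kcal/mol in electronic energy between the separate, relaxed molecules of the two sides at B3LYP/def2-SVP//B3LYP-D3(BJ)/def2-SVP in the gas phase. The following entry is a reaction energy of -50.9 kcal/mol in electronic energy between the separate, relaxed molecules of the two sides at M06-2X/6-31G(d)//B3LYP-D3(BJ)/def2-SVP in the gas phase. The pair that differs in basis set closes the list, with a reaction energy of -46.7 kcal/mol in electronic energy between the separate, relaxed molecules of the two sides at ωB97X-D/def2-SVP//B3LYP-D3(BJ)/def2-SVP in the gas phase and a reaction energy of -43.1 kcal/mol in electronic energy between the separate, relaxed molecules of the two sides at ωB97X-D/def2-TZVP//B3LYP-D3(BJ)/def2-SVP in the gas phase.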